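`CC(C)(C)c1ccc(CNC(=O)c2n(nc(C3CC3)[c:4]2[Cl:3])C)cc1.c1ccc[c:2]([O-:7])c1`

Two bonds are at issue in this case, C4-O7 and C4-Cl3, in the reaction `CC(C)(C)c1ccc(CNC(=O)c2n(nc(C3CC3)[c:4]2[Cl:3])C)cc1.c1ccc[c:2]([O-:7])c1>>c1cc(ccc1C(C)(C)C)CNC(=O)c1[c:4]([O:7][c:2]2ccccc2)c(nn1C)C1CC1.[Cl-:3]`. C4 is a carbon of the five-membered ring of the substrate, and it bears Cl3. O7 is the oxygen of the phenoxide, bonded to C2 and carrying the formal negative charge. Between the two sides of the arrow, C4-O7 forms and C4-Cl3 breaks, and the chlorine appears among the products as chloride. The step is an attack by an anion on a halogen-bearing aromatic carbon.

One saddle point lies between the two sides. How high is it, in which kind of energy, and above what? For all that follows, gas-phase electronic energy is meant, counted from the isolated molecules, unless said otherwise. The origin of energies and geometries is a neural network potential, OrbMol v2. The step has a barrier of 4.8 kcal/mol, in electronic energy, above the separate molecules. The path began from one initial conformer.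

What happens to that figure when the kind of energy changes? The calculation here goes from bare electronic energy to free energy with a particular treatment of soft vibrations. The treatment of low modes after Grimme gives each vibration an entropy between that of a harmonic oscillator and that of a free rotor, the closer to the rotor the softer the vibration, while zero-point energy and enthalpy stay harmonic. The barrier measured from the separated molecules climbs by 14.0 kcal/mol as free energy (298 K, 1 atm, low modes treated after Grimme) is used instead of electronic energy. The step then has a barrier of 18.8 kcal/mol, in free energy, above the isolated molecules.

From where is the barrier counted? The substrate and the phenoxide can be taken as two molecules apart, or as the pair that they form. From the two partners' complex the electronic barrier is 29.1 kcal/mol higher than from the separate molecules. The same saddle point carries a barrier of 33.9 kcal/mol, in electronic energy, above the complex of both partners. Its free-energy counterpart is a barrier of 34.4 kcal/mol, in free energy, above the complex of both partners.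

The reaction has a reaction energy of -19.2 kcal/mol, in electronic energy, between the path's two minima, where the products lie together as one complex (a count from the complex of the reactants, not from the separated molecules). The potential stands in for ωB97M-V in def2-TZVPD. To agree with DFT on similar steps, the energy of the saddle point was lowered by three tenths of a kcal/mol. Not drawn is a hydrogen bond at the start, from a hydrogen on nitrogen of the substrate to O7.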